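`CC(C)/[CH:5]=[S+:6]/[O-:8].Fc1cc(F)cc([C:7]#[CH:9])c1`

The one position that varies is the group on C7, so I write down what is tried there. Nine members carry a substituted phenyl ring: 3,5-difluorophenyl, 2-fluorophenyl, 3-cyanophenyl, 4-chlorophenyl, 4-fluorophenyl, pentafluorophenyl, 3-fluorophenyl, 3-chlorophenyl and 4-bromophenyl. Two carry a ring with one nitrogen in it: 4-pyridyl and 2-pyridyl. One has no ring at all: tert-butyl. Nine, two, one. That makes twelve.

Now the reaction they share. I take one member as my model: `CC(C)/[CH:5]=[S+:6]/[O-:8].Fc1cc(F)cc([C:7]#[CH:9])c1>>CC(C)[C@H:5]1[S:6][O:8][CH:9]=[C:7]1c1cc(F)cc(F)c1`. The partner `CC(C)/[CH:5]=[S+:6]/[O-:8]` is the same in all twelve. It has the chain C5, S6, O8, with a positive charge drawn on S6 and a negative charge drawn on O8. C5 carries one hydrogen and the same carbon chain in every member. The other partner brings the triple bond C7-C9. C9 carries a hydrogen, and C7 carries the group that varies.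

I mark the changes. C5-C7 forms. O8-C9 forms. C5-S6 drops to a single bond. C7-C9 is drawn as a double bond in the product. The reacting atoms form a ring of five atoms at the transition state. In the product I walk round that ring: C5, S6, O8, C9, C7, and back to C5.

So what differs, and where does it sit? The group is bonded directly to C7, one of the carbons that takes up a new bond. The reacting atoms and the ring size stay the same across all twelve members. I sort by the atom bonded to C7. In eleven members it is a ring carbon. In tert-butyl it is a carbon bearing three methyl groups, as in `C#CC(C)(C)C`.

Then I sort the rings by the place of the substituent. In 2-fluorophenyl the fluorine stands on the ring carbon next to the one bonded to C7. In 3-fluorophenyl, 3-chlorophenyl and 3-cyanophenyl the substituent stands one ring carbon along from there. In 3,5-difluorophenyl both places of that kind bear fluorine. In 4-fluorophenyl, 4-chlorophenyl and 4-bromophenyl the halogen stands opposite the ring carbon bonded to C7. In pentafluorophenyl every other ring carbon bears fluorine. The nitrogen takes the neighbouring place in `C#Cc1ccccn1` and the opposite place in `C#Cc1ccncc1`.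

Three questions are open. How far have the new bonds come at the transition state? What energy lies between the two sides for each member? How high is each barrier?

I start at the transition state. The bond orders are of Wiberg's kind, in the IAO basis, at B3LYP-D3(BJ)/def2-SVP. The transition state is early in all twelve members. I look at the tert-butyl member on its own: O8-C9 and C5-C7 are about equally far along at the transition state of the tert-butyl member. For that same member, the two forming bonds have made 32% of their change in bond order on average at the transition state of the tert-butyl member. Turning to 3,5-difluorophenyl, C5-C7 has made 26% of its change in bond order at the transition state of the 3,5-difluorophenyl member, and O8-C9 has made 36% of its change in bond order.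

Now energies. Two molecules become one ring. I want the energy between those two sides for every member before I touch a barrier. Barriers are counted from the separated molecules; unless something else is named they are given in electronic energy, in the gas phase, at ωB97M-V/def2-TZVP//B3LYP-D3(BJ)/def2-SVP. The calculation arrives at a reaction energy for the 3,5-difluorophenyl member of -53.4 kcal/mol in electronic energy between the separate, relaxed molecules of the two sides at ωB97M-V/def2-TZVP//B3LYP-D3(BJ)/def2-SVP in the gas phase, and beside it I set a reaction energy for the 2-fluorophenyl member of -53.5 kcal/mol in electronic energy between the separate, relaxed molecules of the two sides at ωB97M-V/def2-TZVP//B3LYP-D3(BJ)/def2-SVP in the gas phase. Next on my page stand a reaction energy for the 3-cyanophenyl member of -53.1 kcal/mol in electronic energy between the separate, relaxed molecules of the two sides at ωB97M-V/def2-TZVP//B3LYP-D3(BJ)/def2-SVP in the gas phase and a reaction energy for the 4-chlorophenyl member of -52.4 kcal/mol in electronic energy between the separate, relaxed molecules of the two sides at ωB97M-V/def2-TZVP//B3LYP-D3(BJ)/def2-SVP in the gas phase. I continue with a reaction energy for the 4-fluorophenyl member of -52.1 kcal/mol in electronic energy between the separate, relaxed molecules of the two sides at ωB97M-V/def2-TZVP//B3LYP-D3(BJ)/def2-SVP in the gas phase, then with a reaction energy for the pentafluorophenyl member of -54.8 kcal/mol in electronic energy between the separate, relaxed molecules of the two sides at ωB97M-V/def2-TZVP//B3LYP-D3(BJ)/def2-SVP in the gas phase. The page goes on with a reaction energy for the 3-fluorophenyl member of -52.9 kcal/mol in electronic energy between the separate, relaxed molecules of the two sides at ωB97M-V/def2-TZVP//B3LYP-D3(BJ)/def2-SVP in the gas phase and a reaction energy for the 4-pyridyl member of -53.6 kcal/mol in electronic energy between the separate, relaxed molecules of the two sides at ωB97M-V/def2-TZVP//B3LYP-D3(BJ)/def2-SVP in the gas phase. Two more enter here: a reaction energy for the 3-chlorophenyl member of -52.9 kcal/mol in electronic energy between the separate, relaxed molecules of the two sides at ωB97M-V/def2-TZVP//B3LYP-D3(BJ)/def2-SVP in the gas phase and a reaction energy for the 2-pyridyl member of -56.6 kcal/mol in electronic energy between the separate, relaxed molecules of the two sides at ωB97M-V/def2-TZVP//B3LYP-D3(BJ)/def2-SVP in the gas phase. That leaves the bromine ring and the tert-butyl group, with a reaction energy for the 4-bromophenyl member of -52.5 kcal/mol in electronic energy between the separate, relaxed molecules of the two sides at ωB97M-V/def2-TZVP//B3LYP-D3(BJ)/def2-SVP in the gas phase and a reaction energy for the tert-butyl member of -49.6 kcal/mol in electronic energy between the separate, relaxed molecules of the two sides at ωB97M-V/def2-TZVP//B3LYP-D3(BJ)/def2-SVP in the gas phase.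

All twelve values stand on my page. I draw a straight line through them. Across the series the barrier in electronic energy above the separated molecules at ωB97M-V/def2-TZVP//B3LYP-D3(BJ)/def2-SVP in the gas phase goes up as the reaction energy in electronic energy between the separate, relaxed molecules of the two sides at ωB97M-V/def2-TZVP//B3LYP-D3(BJ)/def2-SVP in the gas phase goes up. A line through the 12 members gives the barrier in electronic energy above the separated molecules at ωB97M-V/def2-TZVP//B3LYP-D3(BJ)/def2-SVP in the gas phase a slope of 0.9 kcal/mol per kcal/mol against the reaction energy in electronic energy between the separate, relaxed molecules of the two sides at ωB97M-V/def2-TZVP//B3LYP-D3(BJ)/def2-SVP in the gas phase, with r squared 0.76 and a scatter of 0.8 kcal/mol.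

A line needs a test, and I aim mine at the tert-butyl group. A line against the reaction energy in electronic energy between the separate, relaxed molecules of the two sides at ωB97M-V/def2-TZVP//B3LYP-D3(BJ)/def2-SVP in the gas phase that was fitted without the tert-butyl member puts the barrier in electronic energy above the separated molecules at ωB97M-V/def2-TZVP//B3LYP-D3(BJ)/def2-SVP in the gas phase of that member at 22.3 kcal/mol, which came out 3.6 kcal/mol too low.

Now the barriers themselves, which I take in pairs. I begin with two fluorinated rings: the barrier in electronic energy above the separated molecules at ωB97M-V/def2-TZVP//B3LYP-D3(BJ)/def2-SVP in the gas phase for the 3,5-difluorophenyl member, 20.3 kcal/mol, and that for the 2-fluorophenyl member, 20.7 kcal/mol, are about the same. I move to the cyano group and a chlorine: the barrier in electronic energy above the separated molecules at ωB97M-V/def2-TZVP//B3LYP-D3(BJ)/def2-SVP in the gas phase for the 3-cyanophenyl member, 20.7 kcal/mol, and that for the 4-chlorophenyl member, 21.2 kcal/mol, are about the same. Then I set one fluorine beside five: the barrier in electronic energy above the separated molecules at ωB97M-V/def2-TZVP//B3LYP-D3(BJ)/def2-SVP in the gas phase for the 4-fluorophenyl member, 21.7 kcal/mol, is higher than that for the pentafluorophenyl member, 19.7 kcal/mol. One fluorine meets a ring nitrogen in the next pair: the barrier in electronic energy above the separated molecules at ωB97M-V/def2-TZVP//B3LYP-D3(BJ)/def2-SVP in the gas phase for the 3-fluorophenyl member, 20.7 kcal/mol, and that for the 4-pyridyl member, 19.9 kcal/mol, are about the same. A chlorine meets a ring nitrogen in the pair after that: the barrier in electronic energy above the separated molecules at ωB97M-V/def2-TZVP//B3LYP-D3(BJ)/def2-SVP in the gas phase for the 3-chlorophenyl member, 20.7 kcal/mol, is higher than that for the 2-pyridyl member, 19.4 kcal/mol. The bromine ring is still open, and it comes with a 21.1 kcal/mol barrier in electronic energy above the separated molecules at ωB97M-V/def2-TZVP//B3LYP-D3(BJ)/def2-SVP in the gas phase for the 4-bromophenyl member. As for the tert-butyl group, the highest barrier in electronic energy above the separated molecules at ωB97M-V/def2-TZVP//B3LYP-D3(BJ)/def2-SVP in the gas phase in the series is 25.9 kcal/mol, for the tert-butyl member. The twelve members span a range of 6.5 kcal/mol between the lowest and the highest value of the barrier in electronic energy above the separated molecules at ωB97M-V/def2-TZVP//B3LYP-D3(BJ)/def2-SVP in the gas phase in the series.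

Does the reaction energy go along with the barrier here?

Among the twelve members, in every pair that differs in both, the lower barrier in electronic energy above the separated molecules at ωB97M-V/def2-TZVP//B3LYP-D3(BJ)/def2-SVP in the gas phase goes with the lower reaction energy between the separate, relaxed molecules of the two sides.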